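What sits on and next to the reacting atoms can be read directly from the reaction as drawn, `Cc1cc[c:8]([O:9]/[CH:1]=[N:2]/c2ccccc2)cc1>>Cc1cc[c:8]([N:2](c2ccccc2)[CH:1]=[O:9])cc1`. As drawn, from left to right, this step is a Chapman rearrangement. The reactant `Cc1cc[c:8]([O:9]/[CH:1]=[N:2]/c2ccccc2)cc1` holds a chain of three atoms, O9, C1 and N2, between two benzene rings. At one end of the chain, O9 is joined to C8, a ring carbon of a tolyl group whose methyl group stands para to C8. Both ring positions next to C8 carry hydrogen, and the methyl group is the only substituent on that ring besides O9. C1, the middle atom of the chain, bears one hydrogen, a single bond to O9 and a double bond to N2. At the other end, N2 bears an unsubstituted phenyl group and has C1 as its one other neighbour. The drawn structures carry no formal charge on either side, and reactant and product are isomers. Four bonds change, all among C8, O9, C1 and N2. C8-O9 breaks and C8-N2 forms, so the tolyl group passes from oxygen to nitrogen. O9-C1 rises to a double bond, and C1-N2 drops to a single bond. The hydrogen on C1 stays in place, and both six-membered rings remain intact. The product `Cc1cc[c:8]([N:2]([CH:1]=[O:9])c2ccccc2)cc1` is a formamide: N2 now bears three carbon substituents, namely C1, C8 and the phenyl group, and O9 is a carbonyl oxygen bonded to C1 alone. Geometries from B3LYP-D3(BJ)/def2-SVP; on them electronic energies in the gas phase, barriers from the reactant at its lowest located minimum. Between B3LYP-D3(BJ)/def2-SVP and ωB97M-V/def2-TZVP this step's barrier moves by +0.5 kcal/mol: from 45.3 kcal/mol to 45.8 kcal/mol. The class's own record, 117 steps computed alike: a median move of +0.3 kcal/mol, eight of ten from -0.8 kcal/mol to +1.3 kcal/mol: this step lies inside that span. A small median move, +0.3 kcal/mol: what counts on a next step of this class computed alike is the allowance, 1.1 kcal/mol around the barrier at B3LYP-D3(BJ)/def2-SVP with the median added: it held in eight of ten or more of these steps. For this step the sum is 45.6 kcal/mol and the barrier at ωB97M-V/def2-TZVP 45.8 kcal/mol: 0.2 kcal/mol apart, within the allowance; with nothing added the two barriers lie 0.5 kcal/mol apart; this step is itself among the 117 steps counted.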